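Which bonds have to be made and which broken, by their atom labels, in `C[C:7]([N+](=O)[O-])=[CH2:5].FC(F)(F)c1cccc([C:9](=[O:10])[O:1][OH:2])c1>>C[C@@:7]1([N+](=O)[O-])[CH2:5][O:2]1.FC(F)(F)c1cccc([C:9]([OH:10])=[O:1])c1`?

The step drawn here, read from left to right, is an epoxidation of an alkene by a peracid (the Prilezhaev reaction).

On the product side C5-O2, C7-O2 and H2-O10 are new, while O2-H2 and O2-O1 are gone. The alkene on the left has C7 double-bonded to C5. C7 carries a methyl group and a nitro group, drawn with a formal plus charge on nitrogen and a formal minus charge on one oxygen, and C5 is a methylene end with two hydrogens. The peracid on the left is built on a benzene ring with a trifluoromethyl group meta to C9. C9 is double-bonded to O10 and single-bonded to O1, and the chain runs on from O1 to O2, which bears H2.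

O2 passes from O1 to the alkene carbons, and H2 passes from O2 to O10. C5-C7 drops to a single bond. O1-C9 rises to a double bond, and C9-O10 drops to a single bond.

One product is an epoxide with a three-membered ring. In it, C7 has four different partners, and the drawing gives this centre one configuration. The other product is a benzoic acid with the trifluoromethyl group still meta to the acid carbon: O1 is now the carbonyl oxygen on C9, and O10 is the hydroxyl oxygen bearing the former H2.

Reaction energies are differences between the separate, relaxed molecules of the two sides; the comparison is of electronic energies in the gas phase; only the level of the energy changes: the geometries are those of B3LYP-D3(BJ)/def2-SVP.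

At M06-2X/def2-TZVP this step's reaction energy is -53.9 kcal/mol; at ωB97M-V/def2-TZVP it is -50.7 kcal/mol, a shift of +3.2 kcal/mol.

In this class, with 503 steps counted, the median shift is +3.1 kcal/mol, with eight of ten between +2.5 kcal/mol and +3.8 kcal/mol; this step, one of those counted, lies inside that span.

Given a further step of the class, add 3.1 kcal/mol to its reaction energy at M06-2X/def2-TZVP to estimate the one at ωB97M-V/def2-TZVP, give or take 0.7 kcal/mol, that span's farthest reach from its median; what the margin covers is the shift's spread among the counted steps, not the error of either level.

For this step the rule yields -53.9 kcal/mol plus 3.1 kcal/mol, that is -50.8 kcal/mol; the calculation at ωB97M-V/def2-TZVP has -50.7 kcal/mol, 0.1 kcal/mol away, inside the margin.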